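A: On seeing `C[C@@H:9]([CH:1]=O)[C@@H:8](N)[CH3:3]` beside `C/[CH:9]=[CH:8]/N` and `O=[CH:1][CH3:3]`, the forecaster pictured the methyl carbon bridging two carbons of the backbone. It reasoned that the four reacting carbons would close a small cyclic array.

B: Let us read the drawing ourselves. Which bonds change?

A: C8-C3 breaks. C9-C1 breaks as well. C3-C1 forms, which puts the methyl group on the aldehyde carbon of the second product. The reacting atoms C1, C3, C8 and C9 make a ring of four. One molecule stands on the reactant side and two on the product side.

B: What did the forecaster make of the cost?

A: The forecaster reasoned that a migrating methyl group would have to hold both its old and its new partner with a single lobe. It expected poor overlap from that. The forecaster argued that two carbon-carbon single bonds would be loosened against one new single bond and one new double bond. It thought that the amino group and the carbonyl group would help somewhat, but it judged that neither would make up for the four-membered arrangement. The forecaster concluded that the barrier should lie beyond thermal reach.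

B: And the look of the saddle point?

A: The forecaster assumed that one carbon-carbon bond would be exchanged for another of like strength. It inferred that the transition state should be central. The forecaster expected both bonds to the methyl carbon to be stretched to about the same distance, and it guessed that the forming one would be a little the longer.

B: Then the geometry. What stands at the saddle point?

A: The calculation gives C3-C1 at 1.96 Å and C8-C3 at 2.37 Å and C9-C1 at 1.58 Å at the transition state.

B: How do the two bonds to the methyl carbon compare?

A: By the calculated geometry, C3-C1 at the transition state, 1.96 Å, is shorter than C8-C3, 2.37 Å.

B: Lengths alone do not tell shares of change. What do the bond orders say?

A: A word on definitions: charges are IAO charges and bond orders are Wiberg bond orders in the IAO basis, at B3LYP-D3(BJ)/def2-SVP on the data set's geometries. The calculation gives C3-C1 with a bond order of 0.54 at the transition state, C8-C3 with a bond order of 0.25 and C9-C1 with a bond order of 0.84.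

B: How far has each bond come?

A: In shares of change, the calculation finds that C3-C1 stands at 53% of its change in bond order, and C8-C3 stands at 76% of its change in bond order. For the third bond, C9-C1 stands at 14% of its change in bond order.

B: And over the three?

A: The calculation finds that on average the three forming and breaking bonds stand at 47% of their change in bond order. It also gives a synchronicity of 0.65 at the transition state.

B: Where does the charge sit in the ring?

A: The calculation puts C3 with a charge of -0.53 e at the transition state and C1 with a charge of 0.21 e.

B: Now the energies. Under which convention?

A: The convention is this: what follows is electronic energy at B3LYP-D3/TZVP in the gas phase wherever nothing else is named, with each barrier counted from the reactant as the data set optimised it on its own. The energies are the RGD1 data set's own, at B3LYP-D3/TZVP; the set assigned the saddle point to this reaction with a trained classifier and reports no path followed from it at a DFT level; bond orders and charges are ours, at B3LYP-D3(BJ)/def2-SVP on the data set's geometries.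

B: How high is the saddle point?

A: The calculation gives a barrier of 68.6 kcal/mol in electronic energy at B3LYP-D3/TZVP in the gas phase (above the reactant as the data set optimised it on its own).

B: And the two sides against each other?

A: The calculation gives a reaction energy of 16.7 kcal/mol in electronic energy at B3LYP-D3/TZVP in the gas phase (between the molecules of the two sides, each as the data set optimised it on its own). For the back reaction it gives a reverse barrier of 51.9 kcal/mol in electronic energy at B3LYP-D3/TZVP in the gas phase (above the separate products, each as the data set optimised it on its own).

B: Then the verdicts, one at a time. The barrier?

A: On the height: the blind forecast of 78.0 kcal/mol for the barrier in electronic energy at B3LYP-D3/TZVP in the gas phase (above the reactant as the data set optimised it on its own) came out 9.4 kcal/mol too high.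

B: The character of the saddle point?

A: On its position: the blind forecast that the transition state would be central holds: this is a central transition state.

B: The forming bond?

A: On its length: the blind forecast of 2.15 Å for C3-C1 at the transition state came out 0.19 Å too long.

B: And the breaking bond to the methyl carbon?

A: On that length: the forecast of 2.10 Å for C8-C3 came out 0.27 Å too short.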